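Take the reactant end of the path, before any bond has started to change. The step as drawn is `COC[C:1]1=[CH:6][CH2:4][C:7]1=O>>COC[C:1]([CH:6]=[CH2:4])=[C:7]=O`. As drawn, from left to right, this step is an electrocyclic ring opening of a cyclobutenone to a vinylketene.

What is the reactant? It is one neutral molecule with a ring of four carbon atoms. Going round the ring, the atoms are C1, C6, C4 and C7, and C7 is bonded to C1 as well as to C4. C1 and C6 share the carbon-carbon double bond of the ring. C7 is a carbonyl carbon, with its oxygen doubly bonded to it.

What does the product look like? The ring is gone, and the carbon skeleton is an open chain with a branch at C1. C1 stands doubly bonded to C7, and C7 keeps its oxygen, so these two carbons and the oxygen make up the ketene unit. C6 and C4 form a vinyl group on C1, with C4 as its methylene end.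

Which bonds change? C7-C4 breaks, and it is the one bond that breaks. No pair of atoms that stands unbonded in the reactant is bonded in the product. C7-C1 rises to a double bond. C6-C4 rises to a double bond. C1-C6 drops to a single bond.

What sits on the reacting atoms? C1 bears the one substituent of the molecule, a methoxymethyl group: a methylene joined to C1, then an ether oxygen, then a methyl group. The ether oxygen stands two bonds from C1. This group stands next to both C6 and the carbonyl carbon C7, and it stays on C1 through the step. In the product, C1 holds this group, the vinyl group and the double bond of the ketene unit.

And the other three atoms? C6 carries one hydrogen in both structures. C4, at the breaking bond, carries two hydrogens and nothing else beyond its carbon neighbours. C7 carries no hydrogen, and its one group is the oxygen.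

Energies are electronic, at B3LYP-D3(BJ)/def2-SVP in the gas phase, counted from the minimum at the reactant end of the path; how far a bond has come means the share made of its change in Wiberg bond order between the path's two ends. 25.4 kcal/mol up to the saddle point, -3.2 kcal/mol from end to end of the path. The saddle point in numbers: C7-C4 2.09 Å (bond order 0.46). 54%: so far the breaking bond has come at the saddle point; over 632 steps of the class, computed alike, the median is 59%, and the middle eight tenths run from 56% to 63%: this step lies under the lower end of that span. Of these steps the half with a reaction energy of -1.5 kcal/mol or under has its saddle points at a median of 58%, the other half at 60%: in this class the bonds have come less far at the saddle points of the steps with the lower reaction energies; this step is of the half with the lower reaction energies. Three classes, computed alike and ordered by their median reaction energies, each with that median and, behind it, the median of how far the bonds have come at its saddle points: 149 steps of the kind a 1,3-dipolar cycloaddition of a nitrile imine to an alkyne: -107.9 kcal/mol, 15%; 66 steps of the kind a transfer of two hydrogens from formic acid to a carbonyl group, drawn as one step: -17.7 kcal/mol, 42%; this step's own class, 632 steps: -1.5 kcal/mol, 59%.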